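Study notes, read straight off the drawing: `FC(F)[C:1]1=[CH:9][CH2:4][CH:3]=[CH:6][CH2:7]1>>FC(F)[c:1]1[cH:9][cH:4][cH:3][cH:6][cH:7]1.[H][H]`. As drawn, from left to right, this step is a loss of dihydrogen from a cyclohexa-1,4-diene to an arene.

The reactant `FC(F)[C:1]1=[CH:9][CH2:4][CH:3]=[CH:6][CH2:7]1` is a six-membered carbon ring with two drawn double bonds, C9-C1 and C6-C3. The hydrogens that leave sit on the two methylene carbons of the ring: H4 on C4 and H7 on C7. Each of these carbons also carries a second hydrogen, which remains in place, and neither bears any other group. Going round the ring from C4 one way gives C9, C1, then C7; the other way gives C3, C6, then C7. So two ring atoms stand between the methylene carbons on each side.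

The one substituent is the difluoromethyl group on C1, and its carbon bears two fluorines and one hydrogen. C1 is bonded directly to C7, so the group stands on a ring atom next to one of the carbons that gives up a hydrogen. C4 is separated from C1 by C9, which carries a single hydrogen. C3 and C6 also carry one hydrogen each and make up the unsubstituted side of the ring. The bond from the ring to the difluoromethyl group is a single bond on both sides of the arrow.

H4-C4 breaks and C7-H7 breaks, while H4-H7 forms, so the two hydrogens taken from different ring carbons leave as one molecule, `[H][H]`. Inside the ring, four bonds drawn single gain double-bond character: C4-C9, C4-C3, C1-C7 and C7-C6. C9-C1 and C6-C3 give up double-bond character.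

What is new in the product `FC(F)[c:1]1[cH:9][cH:4][cH:3][cH:6][cH:7]1` is the benzene ring, in which C4 and C7 each bear one hydrogen.

B3LYP-D3(BJ)/def2-SVP for energies, geometries and harmonic frequencies alike, an ideal gas at 298.15 K and 1 atm; in this class one molecule passes through the saddle point, and barriers count from the reactant at its lowest located minimum. Added here are the changes in zero-point energy and thermal enthalpy and the entropy term, which is minus the temperature times the change in entropy. This reaction's barrier: 48.1 kcal/mol in electronic energy, 44.0 kcal/mol in free energy; the correction is -4.1 kcal/mol. 74 reactions counted for the class: a median correction of -4.0 kcal/mol, four in five between -4.3 kcal/mol and -3.5 kcal/mol; here it lies inside that range. A margin of 0.5 kcal/mol around the electronic barrier less 4.0 kcal/mol took in at least four in five of these reactions: keep it for a further reaction. Here: 48.1 kcal/mol less 4.0 kcal/mol leaves 44.1 kcal/mol, against 44.0 kcal/mol computed: 0.1 kcal/mol apart, inside the margin.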